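`C/[CH:3]=[CH:4]/[CH2:12][O:1][c:8]1[cH:6][cH:13][c:9](C(F)F)[cH:7][cH:5]1>>C[C@H:3]([CH:4]=[CH2:12])[C@H:6]1[C:8](=[O:1])[CH:5]=[CH:7][C:9](C(F)F)=[CH:13]1`

An aryl crotyl ether, with a difluoromethyl group on the ring carbon opposite the oxygen, rearranges to a cyclohexadienone that bears a butenyl side chain next to its carbonyl group. As drawn, C6-C3 forms and O1-C12 breaks, and the calculation locates a chair transition state. Which has come furthest at the transition state: the bond between the ether oxygen and its allylic methylene carbon, or the bond between the ring carbon beside the ether carbon and the methyl-bearing alkene carbon?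

The ether is `C/[CH:3]=[CH:4]/[CH2:12][O:1][c:8]1[cH:6][cH:13][c:9](C(F)F)[cH:7][cH:5]1` and the dienone is `C[C@H:3]([CH:4]=[CH2:12])[C@H:6]1[C:8](=[O:1])[CH:5]=[CH:7][C:9](C(F)F)=[CH:13]1`.

The Wiberg bond orders (IAO basis, at B3LYP-D3(BJ)/def2-SVP) of the bonds that change, each at the reactant end of the path, at the transition state and at the product end: C6-C3 0.00, 0.35, 0.92; O1-C12 0.93, 0.23, 0.00; C8-O1 1.07, 1.49, 1.80; C12-C4 1.02, 1.58, 1.97; C6-C8 1.34, 1.16, 0.96; C4-C3 1.91, 1.36, 1.02; C6-C13 1.48, 1.27, 1.03; C8-C5 1.37, 1.17, 1.07; C13-C9 1.37, 1.54, 1.76; C9-C7 1.42, 1.24, 1.11; C7-C5 1.43, 1.62, 1.76.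

O1-C12 is the link from the ether oxygen to the methylene group of the crotyl chain, and C6-C3 joins a ring carbon to the alkene carbon that holds the methyl group; among the bonds that form or break the one furthest along at the transition state is O1-C12, which breaks, at 75% of its change in bond order; the one least far along is C6-C3, which forms, at 39%.

The synchronicity at the transition state is 0.68: it is counted only over the bonds that form or break (C6-C3 and O1-C12), not over those that only change their order, and 1 would mean that all of them have gone through the same share of their change in bond order.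

In e, and once more in the order reactant end of the path, transition state, product end, the labelled atoms bear these IAO charges, at B3LYP-D3(BJ)/def2-SVP: C6 -0.17, -0.17, -0.16; C8 0.21, 0.28, 0.35; O1 -0.33, -0.45, -0.41; C12 -0.04, -0.16, -0.29; C4 -0.16, -0.16, -0.11; C3 -0.11, -0.03, -0.07; C13 -0.13, -0.13, -0.10; C9 -0.06, -0.06, -0.06; C7 -0.12, -0.13, -0.11; C5 -0.20, -0.19, -0.18.

O1 is the ether oxygen that is drawn as the carbonyl oxygen of the dienone, and C12 is the methylene carbon attached to it that is drawn as the terminal vinyl carbon of the side chain; among the labelled atoms O1 and C12 have become more negative on the way to the transition state, by 0.12 e and 0.12 e, more than any other.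

Of the whole shift in charge on the labelled atoms about half lies before the transition state.

The Wiberg orders of an atom's own changing bonds, summed at the reactant end of the path, then at the transition state, then at the product end: O1 (O1-C12 and C8-O1): 2.00, 1.72, 1.80, with a value at the transition state that is neither its lowest nor its highest by as much as 0.10; C12 (O1-C12 and C12-C4): 1.95, 1.81, 1.97, with its lowest value at the transition state.

For the passage from the aryl ether through the chair arrangement, the computed result is a barrier of 39.9 kcal/mol in electronic energy above the reactant at its lowest located minimum at ωB97M-V/def2-TZVP//B3LYP-D3(BJ)/def2-SVP in the gas phase.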